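Bonds to track in `COC(=O)Oc1ccccc1[C:4]1=[CH:5][C:1](=[O:3])[C:6](=[O:7])[O:2]1>>COC(=O)Oc1ccccc1[C:4]([CH:5]=[C:1]=[O:3])=[O:2].[C-:6]#[O+:7]`: O2-C6 and C6-C1 break, and no new bond forms. The step drawn here, read from left to right, is a loss of carbon monoxide from a furan-2,3-dione to an alpha-oxoketene. The five-membered ring of the reactant runs O2, C4, C5, C1, C6 and back to O2. C1 and C6 are neighbouring carbonyl carbons: C1 carries O3, C6 carries O7, and C6 is also the ring atom bonded to O2. The carbon-carbon double bond of this ring is C5-C4, and C5 carries one hydrogen. C4 bears a benzene ring, and the next carbon of that benzene ring has a methyl carbonate group, attached through an oxygen. Cutting O2-C6 and C6-C1 frees C6 with O7 as carbon monoxide; C6-O7, drawn double in the reactant, is drawn triple in that product, with a formal minus charge on C6 and a formal plus charge on O7. In the organic product, O2-C4 rises to a double bond, and C4 is a ketone carbon between the benzene ring and C5. C5-C4 drops to a single bond, and C1-C5 rises to a double bond. C1 is now the ketene carbon, with double bonds drawn to C5 and O3. The five-membered ring is open, leaving a chain from the benzene ring through C4, C5 and C1 to O3. The structures are the gas-phase ones throughout, and a solvent model is laid on them in single-point calculations; the barriers told here are electronic energies, all at B3LYP-D3(BJ)/def2-SVP; barriers are heights above the reactant at its lowest located minimum. This step has a barrier of 31.6 kcal/mol in a conductor-like polarizable continuum model of acetonitrile and one of 32.7 kcal/mol in the SMD (solvation model based on density) continuum model of acetonitrile: the change of model shifts the barrier by +1.1 kcal/mol. In the class as counted, 368 steps, this change of model moves the barrier by +1.2 kcal/mol in the median; +0.9 kcal/mol to +1.5 kcal/mol covers eight of ten steps; this step belongs to those counted and lies within that span. Should a further step of the class come up, the barrier in the SMD model of acetonitrile is estimated as the one in the conductor-like model of acetonitrile plus 1.2 kcal/mol; the margin on that is 0.3 kcal/mol (so far does the span reach from its median); the margin is as wide as the shift scatters in the class and says nothing of a model's accuracy. Worked through for this step, 31.6 kcal/mol plus 1.2 kcal/mol equals 32.8 kcal/mol; the calculation in the SMD model of acetonitrile gives 32.7 kcal/mol, and that leaves 0.1 kcal/mol, inside the margin; with nothing added the gap would be 1.1 kcal/mol.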